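As drawn, `C=[C:2](OC)[O:4][CH:5](C)[O:1]C` holds every reacting atom in one chain. C2 is one end of a carbon-carbon double bond whose other end is a methylene group, and it carries two oxygens: one belongs to a methoxy group that takes no part, the other is O4. O4 bridges to C5, which bears a hydrogen, a methyl group and the methoxy oxygen O1. The products are `C[CH:5]=[O:4]` and `C=[C:2](OC)[O:1]C`.

Which bonds must change? C2-O1 forms, C2-O4 breaks and C5-O1 breaks, while C5-O4 rises to a double bond. No hydrogen moves. The four atoms C2, O4, C5 and O1 make up a ring of four atoms at the transition state.

What would one expect from the structures alone? The forecaster reasoned that a carbon of a double bond could not reach an incoming and an outgoing oxygen at once. It reasoned, mistakenly, that breaking C2-O4 alone would leave an anion on the fragment around C2, and that this anion would be steadied by the remaining methoxy group and the methylene end; in fact, splitting that bond into ions would make that fragment a cation and leave the negative charge on O4. On the same mistaken premise, the forecaster pictured a cation at C5 that would be steadied by the lone pairs of O1 (such a cation would need C5-O4 to break instead). C2-O4 was therefore expected to stretch ahead of C2-O1. The path should then pass through a region like an ion pair, and only afterwards would O1 swing over to C2. The forecaster concluded that the path would run in two stages around one transition state. It reasoned that this transition state would be central, since a region of separated charge should look like neither end. Separating charge without a surrounding medium was expected to be costly, and the barrier was guessed accordingly.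

Two conventions are needed to follow the path. For the energies, energies are given in electronic energy at B3LYP-D3(BJ)/def2-SVP in the gas phase, unless something else is named, and a barrier is counted from the minimum at the reactant end of the path. For the bonds, by bond order is meant the Wiberg bond order in the IAO basis.

Where do the three bonds of the ring stand at the top of the path? There, 47% into the stretch of the path in which the bonds change, the electronic energy at B3LYP-D3(BJ)/def2-SVP in the gas phase stands at 69.3 kcal/mol above the minimum at the reactant end of the path; C2-O1 is 1.71 Å long (bond order 0.54), C2-O4 is 1.88 Å long (0.38), C5-O1 is 1.62 Å long (0.63).

How high is this point as a barrier? The path's own level yields a barrier of 69.3 kcal/mol in electronic energy above the minimum at the reactant end of the path at B3LYP-D3(BJ)/def2-SVP in the gas phase. On the same geometries, a second level yields a barrier of 69.7 kcal/mol in electronic energy above the minimum at the reactant end of the path at ωB97M-V/def2-TZVP//B3LYP-D3(BJ)/def2-SVP in the gas phase. On the height, the blind forecast of 36.0 kcal/mol for the barrier in electronic energy above the minimum at the reactant end of the path at B3LYP-D3(BJ)/def2-SVP in the gas phase was 33.3 kcal/mol too low.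

Where along the bond changes does the transition state sit? The blind forecast that the transition state would be central holds: judged by how far the bond changes have come, the transition state is central.

Does the path show separate stages? Regarding its shape, the forecast that the path would run in two stages does not hold: the path runs in one stage.

Which of the two bonds at C2 changes ahead of the other? In the calculation, C2-O4 is half changed at 39% of the stretch of the path in which the bonds change, and C2-O1 is half changed at 46% of that stretch. Turning to the sequence: the blind forecast that C2-O4 would change before C2-O1 along the path has the numbers leaning in its favour: they put C2-O4 ahead, though not by enough on every measure for a firm call.

What remains to look at is the product end, where the two fragments are about to part and O1 has its new partner. Here, 98% into the stretch of the path in which the bonds change, the electronic energy at B3LYP-D3(BJ)/def2-SVP in the gas phase stands at 26.3 kcal/mol above the minimum at the reactant end of the path; C2-O1 is 1.38 Å long (bond order 0.99), C2-O4 is 2.36 Å long (0.02), C5-O1 is 2.15 Å long (0.09).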